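In `N#C[C:6]#[N+:5][O-:9]`, carbon C6 bears a cyano group and is joined through N5, which carries the formal positive charge, to O9, which carries the formal negative charge. In `CC(C)(C)[C:2](=[S:7])C1CC1`, the thiocarbonyl carbon C2 bears a tert-butyl group and a cyclopropyl group, and S7 stands at the other end of the double bond. The step as drawn is `N#C[C:6]#[N+:5][O-:9].CC(C)(C)[C:2](C1CC1)=[S:7]>>CC(C)(C)[C@:2]1(C2CC2)[O:9][N:5]=[C:6](C#N)[S:7]1`. As drawn, from left to right, this step is a 1,3-dipolar cycloaddition of a nitrile oxide to a thiocarbonyl group. Two bonds form, C6-S7 and O9-C2, while S7-C2 drops to a single bond and N5-C6 drops from a triple to a double bond. The product `CC(C)(C)[C@:2]1(C2CC2)[O:9][N:5]=[C:6](C#N)[S:7]1` holds a five-membered ring of C2, O9, N5, C6 and S7.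

How high is the saddle point on the way to this ring, and what happens to that number when the kind of energy, the level of theory or the medium is changed? As a convention, what follows is electronic energy at ωB97M-V/def2-TZVP on geometries from B3LYP-D3(BJ)/def2-SVP in the gas phase, with each barrier counted from the separated molecules, wherever nothing else is named. The calculation finds a barrier that comes to 6.4 kcal/mol above the separated molecules, in electronic energy at ωB97M-V/def2-TZVP//B3LYP-D3(BJ)/def2-SVP in the gas phase. The next kind of energy brings a barrier that comes to 6.3 kcal/mol above the separated molecules, in electronic energy with zero-point energy at ωB97M-V/def2-TZVP//B3LYP-D3(BJ)/def2-SVP in the gas phase. Then comes a barrier that comes to 6.0 kcal/mol above the separated molecules, in enthalpy at ωB97M-V/def2-TZVP//B3LYP-D3(BJ)/def2-SVP in the gas phase. The move to free energy gives a barrier that comes to 17.3 kcal/mol above the separated molecules, in free energy (harmonic, 1 atm) at ωB97M-V/def2-TZVP//B3LYP-D3(BJ)/def2-SVP in the gas phase.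

The treatment of low modes after Grimme gives each vibration an entropy between that of a harmonic oscillator and that of a free rotor, the softer the vibration, the closer to the rotor, while zero-point energy and enthalpy stay harmonic. That treatment yields a barrier that comes to 18.1 kcal/mol above the separated molecules, in free energy (low modes after Grimme, 1 atm) at ωB97M-V/def2-TZVP//B3LYP-D3(BJ)/def2-SVP in the gas phase. The standard state is the last choice of this kind. Harmonic vibrations then yield a barrier that comes to 15.4 kcal/mol above the separated molecules, in free energy (harmonic, 1 M) at ωB97M-V/def2-TZVP//B3LYP-D3(BJ)/def2-SVP in the gas phase. The treatment after Grimme yields a barrier that comes to 16.2 kcal/mol above the separated molecules, in free energy (low modes after Grimme, 1 M) at ωB97M-V/def2-TZVP//B3LYP-D3(BJ)/def2-SVP in the gas phase.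

The level of theory is the next variable, and the structures stay as they are: one set of structures, the saddle point and the minima on both sides as optimised at B3LYP-D3(BJ)/def2-SVP, gives a barrier in electronic energy above the separated molecules in the gas phase of 2.8 kcal/mol at B3LYP-D3(BJ)/def2-SVP, 6.7 kcal/mol at M06-2X/6-31G(d), 3.5 kcal/mol at PBE0-D3(BJ)/def2-SVP, 7.0 kcal/mol at ωB97X-D/def2-SVP and 6.4 kcal/mol at ωB97M-V/def2-TZVP. Set against the level of the geometries, from B3LYP-D3(BJ)/def2-SVP to M06-2X/6-31G(d)//B3LYP-D3(BJ)/def2-SVP the barrier, counted from the separated molecules, rises by 3.9 kcal/mol; both barriers are in electronic energy in the gas phase. In the next comparison, from B3LYP-D3(BJ)/def2-SVP to ωB97X-D/def2-SVP//B3LYP-D3(BJ)/def2-SVP the barrier, counted from the separated molecules, rises by 4.2 kcal/mol; both barriers are in electronic energy in the gas phase. In the last comparison of levels, from B3LYP-D3(BJ)/def2-SVP to PBE0-D3(BJ)/def2-SVP//B3LYP-D3(BJ)/def2-SVP the barrier, counted from the separated molecules, moves by 0.7 kcal/mol: the two values count as about the same; both barriers are in electronic energy in the gas phase.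

The medium remains. Going from the gas phase to a conductor-like polarizable continuum model of acetonitrile at B3LYP-D3(BJ)/def2-SVP, in electronic energy, raises the barrier, counted from the separated molecules, by 2.3 kcal/mol. Next, going from the gas phase to the SMD (solvation model based on density) continuum model of acetonitrile at B3LYP-D3(BJ)/def2-SVP, in electronic energy, raises the barrier, counted from the separated molecules, by 2.8 kcal/mol. In the other solvent, going from the gas phase to a conductor-like polarizable continuum model of toluene at B3LYP-D3(BJ)/def2-SVP, in electronic energy, raises the barrier, counted from the separated molecules, by 1.2 kcal/mol. With its second model, going from the gas phase to the SMD (solvation model based on density) continuum model of toluene at B3LYP-D3(BJ)/def2-SVP, in electronic energy, raises the barrier, counted from the separated molecules, by 2.4 kcal/mol.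

Where does the step lead? The path shows a reaction energy of -29.8 kcal/mol between the minima at the two ends of the path, in electronic energy at B3LYP-D3(BJ)/def2-SVP in the gas phase. It also has a reaction energy of -42.4 kcal/mol between the minima at the two ends of the path, in electronic energy at ωB97M-V/def2-TZVP//B3LYP-D3(BJ)/def2-SVP in the gas phase.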